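Student: Could you walk me along this reaction, from the two starting molecules to the ring at the other end?

Tutor: Gladly. We begin at the reactant end, where every bond is still as drawn on the left of the arrow. The reaction as drawn is `CC(C)/[CH:8]=[S+:2]/[O-:6].CC[C:4]#[C:7]C>>CC[C:4]1=[C:7](C)[C@@H:8](C(C)C)[S:2][O:6]1`. As drawn, from left to right, this step is a 1,3-dipolar cycloaddition of a sulfine (a thiocarbonyl oxide) to an alkyne.

Read the left side atom by atom. In `CC(C)/[CH:8]=[S+:2]/[O-:6]` the carbon C8 carries a hydrogen and the isopropyl group, and it is doubly bonded to S2. S2 carries a formal positive charge and is singly bonded to O6, which carries a formal negative charge. The three atoms C8, S2 and O6 thus form a chain, with C8 and O6 at its two ends. In `CC[C:4]#[C:7]C` a triple bond joins C4 and C7; C4 carries the ethyl group and C7 the methyl group.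

Now the right side. In `CC[C:4]1=[C:7](C)[C@@H:8](C(C)C)[S:2][O:6]1` C8 is bonded to C7 and O6 is bonded to C4, so two bonds form, C8-C7 and O6-C4. The ring of this molecule has five atoms: C4, C7, C8, S2 and O6. As drawn, C8-S2 drops to a single bond, and the link between C4 and C7 is a double bond there, with the ethyl group on C4 and the methyl group on C7. C8 still has its hydrogen and its isopropyl group, and the formal charges on S2 and O6 are gone.

What is open we take as the path reaches it. What follows is electronic energy at B3LYP-D3(BJ)/def2-SVP in the gas phase wherever nothing else is named, with each barrier counted from the complex of the two partners. By bond order is meant the Wiberg bond order in the IAO basis.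

Look at C8 with C7 and at O6 with C4: 2% into the stretch of the path in which the bonds change, the electronic energy at B3LYP-D3(BJ)/def2-SVP in the gas phase stands at 11.1 kcal/mol above the complex of the two partners; C8-C7 is 2.68 Å long (bond order 0.06), O6-C4 is 2.56 Å long (0.06).

Where along the path does the transition state lie? The transition state comes at 39% of the stretch of the path in which the bonds change.

How high does it stand? The path has a 19.8 kcal/mol barrier in electronic energy above the complex of the two partners at B3LYP-D3(BJ)/def2-SVP in the gas phase. Beside it stands a 27.4 kcal/mol barrier in electronic energy above the complex of the two partners at ωB97M-V/def2-TZVP//B3LYP-D3(BJ)/def2-SVP in the gas phase.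

How far have the bond changes come there? Judged by how far the bond changes have come at the transition state, 30% on average (under 40% early, over 60% late), the transition state is early; the per cent of the stretch says where it lies on the way, which is another measure. The path has a single stage.

Look once more at C8-C7 and O6-C4: 48% into the stretch of the path in which the bonds change, the electronic energy at B3LYP-D3(BJ)/def2-SVP in the gas phase stands at 18.5 kcal/mol above the complex of the two partners; C8-C7 is 2.12 Å long (bond order 0.48), O6-C4 is 2.09 Å long (0.38). The point at 48% of that stretch is not the path's end: its energy stands 72.5 kcal/mol above the minimum at the product end of the path. The calculation gives a reaction energy in electronic energy between the minima at the two ends of the path at B3LYP-D3(BJ)/def2-SVP in the gas phase that comes to -54.0 kcal/mol. A basis as small as def2-SVP describes oxidised sulfur poorly. B3LYP-D3(BJ)/def2-SVP puts this step's reaction energy too low: on the same geometries ωB97M-V/def2-TZVP gives -44.7 kcal/mol.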